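Bonds to make, bonds to break: you read them straight off the drawing, `Br[C:7]#[N+:2][O-:9].C/[CH:1]=[CH:3]\c1ccccc1Cl>>C[C@H:1]1[C:7](Br)=[N:2][O:9][C@H:3]1c1ccccc1Cl`. C7-C1 is a new bond. O9-C3 is a new bond. C1-C3 drops to a single bond. And C7-N2? It stands triple on the left and double on the right. On the left, N2 carries a formal plus charge and O9 a formal minus charge; on the right, both are neutral. Count the atoms of the new ring and you get five: C1, C7, N2, O9 and C3. Bromine stays on C7, the methyl group stays on C1, and the chlorinated benzene ring stays on C3.

As drawn, from left to right, this step is a 1,3-dipolar cycloaddition of a nitrile oxide to an alkene.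

Now, what do you want to know about this step? How high is its barrier? And what does "the barrier" mean when one saddle point can be quoted as several numbers? Which energy, counted from where, and with which method? You have to settle that before a number can tell you anything. Energies are given in electronic energy at ωB97M-V/def2-TZVP//B3LYP-D3(BJ)/def2-SVP in the gas phase and a barrier is counted from the separated molecules, unless something else is named. For our step, the calculation gives an 11.6 kcal/mol barrier in electronic energy above the separated molecules at ωB97M-V/def2-TZVP//B3LYP-D3(BJ)/def2-SVP in the gas phase.

What happens if you leave the structures alone and change only the method behind the energy? Level after level on the same structures (the saddle point and the minima on both sides, from B3LYP-D3(BJ)/def2-SVP), the barrier in electronic energy above the separated molecules in the gas phase reads 5.9 kcal/mol at B3LYP-D3(BJ)/def2-SVP, 11.2 kcal/mol at B3LYP/6-31G(d), 3.4 kcal/mol at B3LYP-D3(BJ)/6-31G(d), 11.1 kcal/mol at ωB97X-D/def2-SVP and 11.6 kcal/mol at ωB97M-V/def2-TZVP.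

Take these one at a time, against the level that produced the geometries. With B3LYP-D3(BJ)/def2-SVP as the reference, B3LYP/6-31G(d)//B3LYP-D3(BJ)/def2-SVP gives a barrier, counted from the separated molecules, that is 5.3 kcal/mol higher, in electronic energy in the gas phase. Next, with B3LYP-D3(BJ)/def2-SVP as the reference, B3LYP-D3(BJ)/6-31G(d)//B3LYP-D3(BJ)/def2-SVP gives a barrier, counted from the separated molecules, that is 2.5 kcal/mol lower, in electronic energy in the gas phase. Then, with B3LYP-D3(BJ)/def2-SVP as the reference, ωB97X-D/def2-SVP//B3LYP-D3(BJ)/def2-SVP gives a barrier, counted from the separated molecules, that is 5.2 kcal/mol higher, in electronic energy in the gas phase.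

Where does the step lead, once the ring is closed? The calculation arrives at a reaction energy that comes to -55.5 kcal/mol in electronic energy between the minima at the two ends of the path at ωB97M-V/def2-TZVP//B3LYP-D3(BJ)/def2-SVP in the gas phase. The geometry's own level gives a reaction energy that comes to -46.1 kcal/mol in electronic energy between the minima at the two ends of the path at B3LYP-D3(BJ)/def2-SVP in the gas phase.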